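I start where the forecaster started, with the drawing: `c1cc(ccc1Cl)Cn1c(c(nn1)C(N)=O)/[NH+:4]=[C:9](/c1ccc(cc1)F)C.c1c[nH:1][c:8]([cH:6]1)C.c1ccccc1OP(Oc1ccccc1)(=O)[O-]>>C(n1nnc(c1[NH:4][C@@:9](C)(c1ccc(F)cc1)[C@@H:6]1C=C[NH+:1]=[C:8]1C)C(=O)N)c1ccc(Cl)cc1.c1cc(ccc1)OP([O-])(=O)Oc1ccccc1`. Its first thought was that C6 of the pyrrole should attack C9 of the substrate.

The drawing shows an addition of an indole or pyrrole to an iminium ion, with a phosphate beside both.

I read the drawing for myself. In the substrate, C9 and N4 share a double bond, and N4 bears the positive charge. C9 also carries a methyl group and a fluorophenyl ring. N4 is bonded to a triazole ring. In the pyrrole, the methyl group stands on C8, and C6 is its neighbour. The diphenyl phosphate is drawn the same on both sides. One bond forms: C9-C6. C9-N4 becomes single. C6-C8 turns into a single bond. C8-N1 turns into a double bond. In the product, N1 bears the positive charge and C6 keeps its hydrogen. I commit to that reading.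

Now the forecaster's reasoning. The forecaster reasoned that attack at this beta position would be less favourable than attack at the free alpha carbon. It reasoned that the methyl group on C8 would help by spreading the charge onto C8 and N1. It expected the pyrrole ring to give up its special stability with nothing in return in this step. The forecaster judged that a quaternary centre at C9 would add to the barrier. The forecaster assumed that the phosphate would bind the proton on N4 tightly. It thought the fluorophenyl ring would stabilise the reactant further. It reasoned that charge moving onto the pyrrole with the phosphate behind it would cost energy. From these items it guessed a value for the barrier. The forecaster concluded that the step would be uphill or close to thermoneutral. It inferred a somewhat late transition state, and it guessed a length for C9-C6 there.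

Now I turn to the calculation.

The coordinates and energies rest on a neural network potential, OrbMol v2.

The measure is gas-phase electronic energy, from the path's first minimum, where nothing else is named; in that minimum the molecules form a single complex.

I take the height of the step. The calculation shows an 18.6 kcal/mol barrier. The blind guess of 20.0 kcal/mol for the barrier lies 1.4 kcal/mol over the calculated value. A single starting conformer lies behind the barrier.

Next comes a reaction energy that comes to 11.0 kcal/mol between the two end minima, with the products still together as an ion pair.

I move on to the bonds. GFN2-xTB supplied the bond orders, of Wiberg's kind. The saddle point shows a bond order of 0.37 for C9-C6 at the transition state. Beside it I set a bond order of 1.27 for C9-N4, a bond order of 1.23 for C6-C8 and a bond order of 1.42 for C8-N1.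

One question remains: the length of the new bond. The optimised structures have a C9-C6 distance of 1.60 Å at the product end of the path, and beside that C9-C6 measuring 2.09 Å in the transition state. The guess of 2.05 Å for C9-C6 is 0.04 Å shorter than the calculated value. The potential was built to copy ωB97M-V with def2-TZVPD. To match DFT on similar steps, the energy of the saddle point was raised by four tenths of a kcal/mol.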